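Which bonds change in the step `COC(=O)[C@@:2]12C[C@@H](c3ccsc3)[C@@H:3]([CH:9]=[CH:6]1)[O:1][C:5]2=O>>COC(=O)[C:2]1=[CH:6][CH:9]=[CH:3][C@H](c2ccsc2)C1.O=[C:5]=[O:1]`, and what stands at each of its reacting atoms? The step drawn here, read from left to right, is a retro-Diels-Alder loss of carbon dioxide from the bicyclic adduct of a 2-pyrone and an alkene. C2 carries a methyl ester group and is bonded to the lactone carbonyl carbon C5, the alkene carbon C6 and a methylene carbon. C3 carries one hydrogen and is bonded to the lactone oxygen O1, the alkene carbon C9 and a methine carbon. That methine carbon is bonded to the methylene carbon and bears a thiophene ring, attached through a ring carbon that has no bond to sulfur. C2 and C3 are the bridgeheads of the reactant, and three bridges of two atoms each link them: C6 and C9, the lactone pair C5 and O1, and the methylene and methine carbons. On the product side stand two molecules. One is carbon dioxide, built from C5, O1 and the carbonyl oxygen of C5. The other is a cyclohexadiene whose ring runs through C2, C6, C9, C3, the methine carbon and the methylene carbon; the methine carbon is its one drawn stereocentre, and C2, with three neighbours now, is the diene end that bears the ester. Two bonds are gone: C2-C5 and C3-O1. No pair of atoms that was unbonded in the reactant is bonded in the products. C2-C6 rises to a double bond, C9-C3 rises to a double bond, and O1-C5 rises to a double bond, while C6-C9 drops to a single bond. One set of geometries, optimised at B3LYP-D3(BJ)/def2-SVP, serves both levels; reaction energies are differences between the separate, relaxed molecules of the two sides; electronic energies in the gas phase are used throughout. The reaction energy of this step is -8.4 kcal/mol at B3LYP-D3(BJ)/def2-SVP, -15.3 kcal/mol at B3LYP-D3(BJ)/def2-TZVP; the shift is -6.9 kcal/mol. Within the class, over 384 counted steps, the median shift is -6.7 kcal/mol and eight of ten fall between -7.5 kcal/mol and -6.2 kcal/mol; this step, one of those counted, lies inside that span. With a further step of this class in hand, take 6.7 kcal/mol off its reaction energy at B3LYP-D3(BJ)/def2-SVP to estimate the one at B3LYP-D3(BJ)/def2-TZVP, allowing 0.8 kcal/mol, that span's farthest reach from its median; the margin is on the shift between the two levels alone, not on how accurate either level is. Applied to this step, the rule turns -8.4 kcal/mol into -15.1 kcal/mol (less 6.7 kcal/mol), against -15.3 kcal/mol at B3LYP-D3(BJ)/def2-TZVP, 0.2 kcal/mol away, inside the margin. With the geometries unchanged, a better level, ωB97M-V/def2-TZVP, gives this step a reaction energy of -5.6 kcal/mol.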